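`[H]/N=[CH:5]\[C:3](C)=[C:4](\N)[O:6]C`

Which of the bonds C5-O6, C3-C5 and C4-O6 have to be made and which broken in `[H]/N=[CH:5]\[C:3](C)=[C:4](\N)[O:6]C>>[H]/N=[CH:5]\[O:6]C.C[C:3]#[C:4]N`? A class here gathers steps in which the same bonds change; in this step a carbon-oxygen bond forms, a carbon-carbon bond breaks, a carbon-oxygen bond breaks and a carbon-carbon double bond becomes a triple bond; its fellow members are steps that start from one molecule, from a public data set, recomputed here. The sorting looks at the changing bonds and at which of them share an atom, at nothing beyond in the molecule; the members hold up to 10 non-hydrogen atoms. The reactant is a single open-chain molecule built around the carbon-carbon double bond between C3 and C4. C3 carries a methyl group and the carbon C5. C4 carries an amino group and the oxygen O6, which bears a methyl group and forms a methoxy group with it. C5 carries one hydrogen and a double bond to a nitrogen, and that nitrogen bears one hydrogen of its own. C5 and O6 are not bonded in the reactant: the chain between them runs through C3 and C4. The answer to the question is that C5-O6 forms, while C3-C5 and C4-O6 break, which makes one bond made and two broken. At the saddle point the reacting atoms C3, C4, O6 and C5 form a ring of four atoms. One molecule gives two. In one product C5 bears the methoxy group through the new bond to O6, beside its hydrogen and its double bond to nitrogen. In the other, C3 and C4 share a triple bond, with the methyl group on C3 as its one substituent there and the amino group on C4 as the other. Measured from the minimum at the reactant end of the path, the two barriers share one level, B3LYP-D3(BJ)/def2-SVP, which also gave geometries and harmonic frequencies; the gas counts as ideal, 1 atm, 298.15 K; in this class one molecule passes through the saddle point. Three terms lead from the electronic barrier to the free energy of activation: zero-point energy, thermal enthalpy, and minus the temperature times the entropy, each as a change. -3.1 kcal/mol: that is the correction of this step, whose barrier is 82.3 kcal/mol in electronic energy and 79.2 kcal/mol in free energy. The class is counted over 78 steps: their median correction is -3.0 kcal/mol, and four in five of them fall between -4.5 kcal/mol and -2.0 kcal/mol; the step told here lies inside that range. A margin of 1.5 kcal/mol around the electronic barrier less 3.0 kcal/mol took in at least four in five of these steps: keep it for a further step. 82.3 kcal/mol less 3.0 kcal/mol leaves 79.3 kcal/mol; computed: 79.2 kcal/mol; the gap, 0.1 kcal/mol, lies inside the margin.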